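`CC[N+:9](=[CH2:1])[O-:2].N#C[C:8](C#N)=[CH2:4]>>CC[N:9]1[CH2:1][C:8](C#N)(C#N)[CH2:4][O:2]1`

`COC(=O)C[N+:9](=[CH2:1])[O-:2].N#C[C:8](C#N)=[CH2:4]>>COC(=O)C[N:9]1[CH2:1][C:8](C#N)(C#N)[CH2:4][O:2]1`

The two reactions shown share their class: either one, taken from left to right as drawn, is a 1,3-dipolar cycloaddition of a nitrone to an alkene.

The ethyl member and the (methoxycarbonyl)methyl member differ in a single place, the group on N9. The ethyl member has an ethyl group there; the (methoxycarbonyl)methyl member has a (methoxycarbonyl)methyl group, in which an ester group replaces the terminal methyl of the ethyl group. On the left-hand side of each member stand two molecules: the nitrone, with C1 doubly bonded to N9, a positive formal charge on N9 and a negative one on O2; and the alkene, with C4 doubly bonded to C8, which bears two cyano groups. The right-hand side is one neutral molecule with a ring of five atoms, running N9, C1, C8, C4, O2 and back to N9. This molecule has two bonds that the left-hand side has not: C1-C8 and O2-C4. C1-N9 drops to a single bond, and C8-C4 drops to a single bond. The formal charges on N9 and O2 are gone. The changed group sits on N9, an atom whose bonds change, on both sides: in the nitrone on the left, in the ring on the right. In the (methoxycarbonyl)methyl member, one methylene carbon stands between N9 and the ester group.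

One definition serves both members: right-hand side less left-hand side, taken between the separate, relaxed molecules of the two sides; at neither level is a structure relaxed again: reactants and products stand as optimised at B3LYP-D3(BJ)/def2-SVP; lower means more negative or less positive, and a lower member is named only where the two differ by more than 1.0 kcal/mol; the reaction energies compared are electronic ones, for the gas phase.

The reaction energies at B3LYP/def2-SVP are -20.3 kcal/mol (the ethyl member) and -22.7 kcal/mol (the (methoxycarbonyl)methyl member), so that the (methoxycarbonyl)methyl member lies 2.4 kcal/mol lower.

The ethyl member's reaction energy at B3LYP-D3(BJ)/def2-SVP amounts to -26.1 kcal/mol, the (methoxycarbonyl)methyl member's to -28.6 kcal/mol; the difference comes to 2.5 kcal/mol, and the lower value belongs to the (methoxycarbonyl)methyl member.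

The difference, the (methoxycarbonyl)methyl member's reaction energy less the ethyl member's, is itself a reaction energy: that of a formal exchange, the (methoxycarbonyl)methyl member's reaction run forwards and the ethyl member's run backwards.

From B3LYP/def2-SVP to B3LYP-D3(BJ)/def2-SVP, -5.8 kcal/mol is the shift of the ethyl member's reaction energy and -5.9 kcal/mol that of the (methoxycarbonyl)methyl member's: the difference goes from -2.4 kcal/mol to -2.5 kcal/mol, a change of 0.1 kcal/mol.

For this class the count runs over 286 pairs, which draw on 353 reactions: signs aside, the median is 6.9 kcal/mol for a reaction energy's shift and 0.7 kcal/mol for a difference's change, and 1.4 kcal/mol bounds the change in eight pairs out of ten; for the 188 pairs that can be ranked at B3LYP/def2-SVP, the ranking at B3LYP-D3(BJ)/def2-SVP is the same in 165, reversed in 2 and too close to call in 21; that count includes this pair.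

Looking ahead to the next pair of this class, estimate the difference at B3LYP-D3(BJ)/def2-SVP by the one at B3LYP/def2-SVP; eight times out of ten the two lie within 1.4 kcal/mol; the lower member stays the lower in 165 of 188 pairs that can be ranked; one reaction energy alone shifts by 6.9 kcal/mol in the median, at least double the 0.7 kcal/mol of a difference; the accuracy of either level is not what these counts test.

The rule, applied to this pair, misses by 0.1 kcal/mol, within the 1.4 kcal/mol allowed; and the (methoxycarbonyl)methyl member keeps the lower reaction energy from B3LYP/def2-SVP to B3LYP-D3(BJ)/def2-SVP.

How often such an estimate holds was counted on some computed cases of the class; for further cases it may hold less often.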